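The step joins `C[CH:4]=[N+:6]=[N-:7]` and `CC(=O)C1=CC(=O)[CH:2]=[CH:8]C1=O` to give `CC(=O)C1=CC(=O)[C@H:2]2[C@H:8]([N:7]=[N:6][C@@H:4]2C)C1=O`. In the first molecule C4 carries a methyl group and a hydrogen, and it is tied through N6 to the terminal nitrogen N7. In the second, C2 and C8 are the two ends of the ring double bond that bears only hydrogens; each of them sits next to a ring carbonyl group, and the other double bond of the ring carries an acetyl group. C4-C2 forms and N7-C8 forms, so a five-membered ring is closed onto the six-membered one.

How high would one put the barrier from this alone? The forecaster reasoned that two carbonyl neighbours and the acetyl group should make the C2-C8 alkene an excellent acceptor. It reasoned that the methyl group on C4 would push up the filled orbital of the dipole and so close the frontier gap further. The barrier was therefore expected to be low. For the reaction energy the forecaster argued that two new sigma bonds bought with two pi bonds should outweigh the conjugation that the quinone would give up.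

Before any energy the convention has to be fixed: the level is ωB97M-V/def2-TZVP//B3LYP-D3(BJ)/def2-SVP in the gas phase and the energies are given in electronic energy, unless something else is named; a barrier is counted from the separated molecules.

What does the saddle point cost on that footing? The calculation gives a barrier in electronic energy above the separated molecules at ωB97M-V/def2-TZVP//B3LYP-D3(BJ)/def2-SVP in the gas phase that comes to 4.1 kcal/mol. On the height of the climb, the blind forecast of 9.0 kcal/mol for the barrier in electronic energy above the separated molecules at ωB97M-V/def2-TZVP//B3LYP-D3(BJ)/def2-SVP in the gas phase lies 4.9 kcal/mol over the calculated value. The blind forecast of -35.0 kcal/mol for the reaction energy in electronic energy between the separate, relaxed molecules of the two sides at ωB97M-V/def2-TZVP//B3LYP-D3(BJ)/def2-SVP in the gas phase lies 0.6 kcal/mol over the calculated value and counts as a hit.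

What happens as the kind of energy is changed? With the vibrational ground level included, going from electronic energy to electronic energy with zero-point energy at B3LYP-D3(BJ)/def2-SVP in the gas phase raises the barrier, counted from the separated molecules, by 1.6 kcal/mol. The enthalpy of activation is the difference in heat content between the saddle point and the starting point, thermal terms included. For this step going from electronic energy to enthalpy at B3LYP-D3(BJ)/def2-SVP in the gas phase moves the barrier, counted from the separated molecules, by 0.9 kcal/mol, which counts as about the same. The free energy is the next kind, and here going from electronic energy to free energy (harmonic, 1 atm) at B3LYP-D3(BJ)/def2-SVP in the gas phase raises the barrier, counted from the separated molecules, by 14.7 kcal/mol. With the low modes treated after Grimme the same saddle point has a barrier in free energy (low modes after Grimme, 1 atm) above the separated molecules at ωB97M-V/def2-TZVP//B3LYP-D3(BJ)/def2-SVP in the gas phase that comes to 19.3 kcal/mol. At the other standard state it has a barrier in free energy (low modes after Grimme, 1 M) above the separated molecules at ωB97M-V/def2-TZVP//B3LYP-D3(BJ)/def2-SVP in the gas phase that comes to 17.4 kcal/mol.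

From where else can the count start? The two partners form a complex, and from it the calculation finds a barrier in electronic energy above the complex of the two partners at ωB97M-V/def2-TZVP//B3LYP-D3(BJ)/def2-SVP in the gas phase that comes to 12.7 kcal/mol.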